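On seeing the two structures, the forecaster thought of a cycloaddition in which a three-atom unit closes onto an alkene in a single event. It reasoned that both new sigma bonds would appear in one transition state. The forecaster argued that the carbon end of the three-atom unit should act as its nucleophilic end and would seek the unsubstituted alkene carbon. It reasoned that the methylthio group could support partial positive character on the carbon that carries it. On the two forming distances, the forecaster expected the carbon-carbon contact to be the tighter one and the nitrogen-carbon contact to be clearly the longer one at the saddle point. For the barrier, the forecaster judged that the sulfur substituent would work against the main orbital interaction from the three-atom unit to the alkene. It thought that the methyl group on the reacting carbon would add a further cost, so it expected a barrier somewhat above that of an unsubstituted pair. The forecaster reasoned that a strongly exothermic reaction should place its saddle point early on the path, with both molecules expected to stay close to their starting shapes.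

The structures themselves fix the bookkeeping. The whole change is `C[CH:2]=[N+:9]=[N-:3].CS[CH:1]=[CH2:7]>>CS[C@H:1]1[N:3]=[N:9][C@H:2](C)[CH2:7]1`, and partner A is `C[CH:2]=[N+:9]=[N-:3]`, which bears C2, N3 and N9, and partner B is `[CH2:7]=[CH:1]SC`, which bears C1 and C7. C2 carries a methyl group and is joined to N9, which is joined to the terminal N3. C1 carries the methylthio group and is joined to the methylene carbon C7. The C2-C7 bond forms and the N3-C1 bond forms, so a ring of five atoms closes: C1, N3, N9, C2 and C7. In the product `CS[C@@H:1]1[CH2:7][C@@H:2](C)[N:9]=[N:3]1` the two nitrogen atoms share a double bond inside that ring, and the C7-C1 and C2-N9 bonds each drop to a single bond.

How is the ring closed in the calculation? On the shape of the path, the path runs in one stage. The saddle point is identified by a single imaginary frequency of 457i cm-1, and its geometry shows C2-C7 at 2.19 Å and N3-C1 at 2.41 Å at the transition state. For reference, the closed ring has C2-C7 measuring 1.54 Å at the product end of the path and N3-C1 measuring 1.50 Å. How far the bonding has moved needs a definition: the bond orders are of Wiberg's kind, in the IAO basis and the charges are IAO charges, at B3LYP-D3(BJ)/def2-SVP. With that in hand, C2-C7 has made 37% of its change in bond order at the transition state, and N3-C1 has made 26% of its change in bond order. Within the alkene the calculation gives a C7-C1 bond order of 1.58. The motion along the reaction coordinate can be divided between the two contacts: C2-C7 makes up 68% of the stretching of the two forming bonds in the imaginary mode. The calculation also gives a synchronicity of 0.84 at the transition state.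

The direction of electron flow was part of the forecaster's argument about the barrier, and the frontier orbitals speak to it. In the orbital energies, the gap from the HOMO of partner A to the LUMO of partner B at B3LYP-D3(BJ)/def2-SVP, 5.8 eV, is larger than the gap from the HOMO of partner B to the LUMO of partner A at B3LYP-D3(BJ)/def2-SVP, 4.6 eV. In the charges, partner A has given up 0.08 e of charge at the transition state.

The question of height comes next, and it needs a convention: barriers are counted from the separated molecules; unless something else is named they are given in electronic energy, in the gas phase, at ωB97M-V/def2-TZVP//B3LYP-D3(BJ)/def2-SVP. The calculation then gives a barrier of 13.0 kcal/mol in electronic energy above the separated molecules at ωB97M-V/def2-TZVP//B3LYP-D3(BJ)/def2-SVP in the gas phase. The choice of functional and basis set leaves its mark on this number: the same saddle point gives a barrier in electronic energy above the separated molecules in the gas phase of 9.4 kcal/mol at B3LYP-D3(BJ)/def2-SVP, 11.0 kcal/mol at ωB97M-V/def2-SVP, 12.6 kcal/mol at ωB97X-D/def2-SVP, 14.8 kcal/mol at ωB97X-D/def2-TZVP and 13.0 kcal/mol at ωB97M-V/def2-TZVP. What each molecule pays to reach its shape at the saddle point is told by a decomposition, in which the 17.5 kcal/mol of electronic energy to distort partner A, the 5.8 kcal/mol of electronic energy to distort partner B and the electronic interaction energy of -13.9 kcal/mol between them add up to the barrier of 9.4 kcal/mol in electronic energy above the separated molecules at B3LYP-D3(BJ)/def2-SVP in the gas phase. A surrounding medium was also tried, and going from the gas phase to a conductor-like polarizable continuum model of acetonitrile at B3LYP-D3(BJ)/def2-SVP, in electronic energy, moves the barrier by 0.9 kcal/mol, which counts as about the same. For the overall change the calculation gives a reaction energy of -42.1 kcal/mol in electronic energy between the separate, relaxed molecules of the two sides at ωB97M-V/def2-TZVP//B3LYP-D3(BJ)/def2-SVP in the gas phase.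

The guesses can now be taken one by one. On the carbon-carbon contact, the blind forecast of 2.15 Å for C2-C7 at the transition state came out 0.04 Å too short, which counts as a hit. On the nitrogen-carbon contact, the forecast of 2.55 Å for N3-C1 came out 0.14 Å too long, which counts as a hit. On the place of the saddle point along the path, the blind forecast that the transition state would be early holds: the transition state is early. On the height, the blind forecast of 20.0 kcal/mol for the barrier in electronic energy above the separated molecules at ωB97M-V/def2-TZVP//B3LYP-D3(BJ)/def2-SVP in the gas phase came out 7.0 kcal/mol too high.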